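Two bonds to settle in `c1cc([C:4]#[N+:1][N-:8][C:3]2=[C:7]([CH3:9])CCC2)co1>>c1cc(/[CH:4]=[N:1]/[N:8]=[C:3]2/CCC[C:7]2=[CH2:9])co1`: H9-C4 forms and H9-C9 breaks.

I read the left side. H9 sits on C9, a methyl carbon attached to C7. C7 is double-bonded to C3, and both belong to a five-membered carbocycle. C3 carries N8, N8 carries N1, and N1 is triple-bonded to C4. C4 bears the oxygen-containing ring. N1 has a formal plus charge and N8 a formal minus charge. I walk the chain: C9, C7, C3, N8, N1, C4. That makes six atoms, and H9 goes from one end to the other.

Now the right side. C9-C7 rises to a double bond. C7-C3 drops to a single bond. C3-N8 rises to a double bond. N1-C4 is triple on the left and double on the right. The formal charges are gone. That settles the drawing, and I can name the step.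

As drawn, from left to right, this step is a [1,6] shift of hydrogen from a methyl group, cis to the dipole on the far carbon of the vinyl group, to the nitrile carbon of an N-vinyl nitrile imine, giving an azine. This shift is one of two rival steps of this nitrile imine, and this calculation does not show it to beat the other, ring closure to a 4H-pyrazole.

Now the energies. I have the saddle point and the minima on both sides as optimised at B3LYP-D3(BJ)/def2-SVP. The other two levels, PBE0-D3(BJ)/def2-SVP and ωB97X-D/def2-TZVP, are single points on those structures. How high is the barrier? How far apart do these levels put it? Where does the product lie against the reactant?

What follows is electronic energy at B3LYP-D3(BJ)/def2-SVP in the gas phase, with each barrier counted from the reactant at its lowest located minimum, wherever nothing else is named.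

I take the shifts before the barriers. I start by keeping the basis set and changing the functional. In electronic energy in the gas phase, the change from B3LYP-D3(BJ)/def2-SVP to PBE0-D3(BJ)/def2-SVP//B3LYP-D3(BJ)/def2-SVP moves the barrier, counted from the reactant at its lowest located minimum, by 0.7 kcal/mol: the two values count as about the same. Next I change the functional and the basis set in one move. In electronic energy in the gas phase, the change from B3LYP-D3(BJ)/def2-SVP to ωB97X-D/def2-TZVP//B3LYP-D3(BJ)/def2-SVP raises the barrier, counted from the reactant at its lowest located minimum, by 1.6 kcal/mol.

Now the barriers, in the same order. H9 has to cross from C9 to C4, and the geometry's own level gives a 25.8 kcal/mol barrier above the reactant at its lowest located minimum, in electronic energy at B3LYP-D3(BJ)/def2-SVP in the gas phase. The first single point gives the same saddle point a 25.1 kcal/mol barrier above the reactant at its lowest located minimum, in electronic energy at PBE0-D3(BJ)/def2-SVP//B3LYP-D3(BJ)/def2-SVP in the gas phase. The second single point gives it a 27.4 kcal/mol barrier above the reactant at its lowest located minimum, in electronic energy at ωB97X-D/def2-TZVP//B3LYP-D3(BJ)/def2-SVP in the gas phase.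

That leaves the two ends of the step. I begin with the geometry's own level, which gives a reaction energy of -20.4 kcal/mol between the reactant and the product, each at its lowest located minimum, in electronic energy at B3LYP-D3(BJ)/def2-SVP in the gas phase. The first single point gives a reaction energy of -19.2 kcal/mol between the reactant and the product, each at its lowest located minimum, in electronic energy at PBE0-D3(BJ)/def2-SVP//B3LYP-D3(BJ)/def2-SVP in the gas phase. The second single point gives a reaction energy of -24.0 kcal/mol between the reactant and the product, each at its lowest located minimum, in electronic energy at ωB97X-D/def2-TZVP//B3LYP-D3(BJ)/def2-SVP in the gas phase.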